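Which bonds have to be made and which have to go, and between which labelled atoms? You read that off the drawing: `CC(=O)[N-:4][N+:5](C)=[CH2:6].CC(=O)O[CH:1]=[CH2:9]>>CC(=O)O[C@@H:1]1[N:4](C(C)=O)[N:5](C)[CH2:6][CH2:9]1`. The step drawn here, read from left to right, is a 1,3-dipolar cycloaddition of an azomethine imine to an alkene.

What is the molecule on the left, `[CH2:6]=[N+:5](C)[N-:4]C(C)=O`? It is the dipole, with N5 as its middle atom. N4 bears the negative charge and an acetyl group, N5 bears the positive charge and a methyl group, and N5 is doubly bonded to C6, a methylene end. What is its partner, `[CH2:9]=[CH:1]OC(C)=O`? That is vinyl acetate, an alkene with an acetoxy group on C1 and a methylene end at C9.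

Which end meets which? The two methylene ends meet: C6-C9 forms. The carbon with the acetoxy group meets the negatively charged nitrogen: N4-C1 forms. What is lost? No atom leaves, and the two double bonds give way: C6-N5 drops to a single bond, and C9-C1 drops to a single bond. N5 forms no new bond. The product, `CC(=O)O[C@H:1]1[CH2:9][CH2:6][N:5](C)[N:4]1C(C)=O`, is one neutral molecule, and both formal charges are gone. Its ring has five members, two adjacent nitrogens and three carbons. C1 is a stereocentre on the product side, drawn with one configuration.

A reaction energy here is the product side's energy less the reactant side's, taken between the separate, relaxed molecules of the two sides; the class is one in which two molecules become one; a single level serves throughout, B3LYP-D3(BJ)/def2-SVP in the gas phase, for geometries and harmonic frequencies too; 298.15 K, every species an ideal gas at 1 atm. The electronic reaction energy of this step, -50.4 kcal/mol, becomes -32.3 kcal/mol in free energy: the correction amounts to +18.1 kcal/mol. Two molecules end as one, so free motion has turned into vibration: the entropy term alone comes to +14.4 kcal/mol; beside the entropy term stands +3.7 kcal/mol of zero-point energy and thermal enthalpy. Across all classes, over 22,021 computed steps in which two molecules become one (none larger than 28 non-hydrogen atoms), the corrections centre on a median of +18.1 kcal/mol, with four in five between +16.1 kcal/mol and +19.7 kcal/mol; where no class is known, add 18.1 kcal/mol to the electronic reaction energy and keep a margin of 2.0 kcal/mol. That margin comes from the classes counted, most of them cycloadditions, and does not hold for every class: many steps that join two molecules add only about 15 kcal/mol. Within the class, over 238 counted steps, the correction has its median at +18.7 kcal/mol; +17.7 kcal/mol to +19.7 kcal/mol holds four of five; this step lies inside that range. On a further step of the class the estimate of the reaction energy in free energy is its electronic reaction energy plus 18.7 kcal/mol, give or take 1.0 kcal/mol, that range's farthest reach from its median; it is the correction's spread that the margin measures: how accurate the reaction energy is at this level is another matter. On this step the rule by the count of molecules gives -32.3 kcal/mol, which is the computed value to the tenth. With the class known, -50.4 kcal/mol plus 18.7 kcal/mol comes to -31.7 kcal/mol, which leaves 0.6 kcal/mol to the computed -32.3 kcal/mol, inside the class's margin of 1.0 kcal/mol; here the coarser rule comes nearer.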